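Start with the groups on the reacting atoms of this reaction: `CC(C)[CH:2]=[O+:9][BH-:4](C)C>>CC(C)[CH2:2][O:9][B:4](C)C`. As drawn, from left to right, this step is a hydride shift from boron to carbon in the Lewis adduct of a borane and a carbonyl compound. Take the carbon end. C2 carries one hydrogen of its own, an isopropyl group and O9, and it is joined to O9 by a double bond. That isopropyl group is a branched carbon with two methyl groups, attached directly to C2. Now the boron end. What does B4 carry? Four things: two methyl groups, H4 and O9. The drawn formal charges stand on O9, a plus, and on B4, a minus. You can read the reactant as isobutyraldehyde whose oxygen is bonded to dimethylborane, with carbon, oxygen and boron in a chain from C2 through O9 to B4. H4 stands on the boron end of that chain, and C2, at the other end, has no bond to it. Which bonds have to change? Read the two sides against each other. H4-C2 forms and B4-H4 breaks, and H4 passes from one neighbour of O9 to the other. C2-O9 drops to a single bond. B4-O9 is drawn as a single bond on both sides. The methyl groups on B4 and the isopropyl group on C2 are drawn unchanged. What is new in the product, `C[B:4](C)[O:9][CH2:2]C(C)C`? It has no formal charges. C2 now bears two hydrogens, the former H4 among them, beside the isopropyl group and O9, and B4 bears three groups: two methyl groups and O9, with no hydrogen. The geometries come from B3LYP-D3(BJ)/def2-SVP; the barriers, electronic energies in the gas phase, count from the reactant at its lowest located minimum. This step's barrier reads 12.9 kcal/mol at B3LYP/def2-SVP and 11.5 kcal/mol at B3LYP-D3(BJ)/def2-SVP, a move by -1.4 kcal/mol. Over 120 steps of the class, computed alike, that change has a median of -1.0 kcal/mol; its middle eight tenths run from -1.9 kcal/mol to -0.5 kcal/mol: this step lies inside that span. The barrier at B3LYP/def2-SVP with the class's median added came within 0.9 kcal/mol of the barrier at B3LYP-D3(BJ)/def2-SVP in eight of ten or more of these steps: allow for as much on a next step of the class. On this step itself 12.9 kcal/mol with the median added gives 11.9 kcal/mol, 0.4 kcal/mol from the 11.5 kcal/mol at B3LYP-D3(BJ)/def2-SVP: within that allowance; without the median added the miss is 1.4 kcal/mol; this step is itself among the 120 steps counted.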